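Look at the drawn structures: `[C@@H]1([OH:3])C(=CC[C@H]([C@H]1O)C(CN1C(=O)c2c(C1=O)cccc2)=C)C.[C:6]([n+:5]1cn(cc1)C)(=O)C.O=C(C)[O-:7]>>[C@H]1([O:3][C:6](=O)C)[C@@H]([C@H](C(=C)CN2C(c3c(C2=O)cccc3)=O)CC=C1C)O.C(=O)(C)[OH:7].[n:5]1ccn(C)c1`. On the left you have three species: the substrate, the acetyl methylimidazolium and the acetate. The substrate carries two hydroxyl groups on neighbouring ring carbons, and one of them is O3 with its H3. The acetyl methylimidazolium is a cation, with the acetyl carbon C6 bonded to the ring nitrogen N5. The acetate bears its negative charge on O7. On the right, O3 carries the acetyl group, O7 carries the former H3, and N5 sits in a neutral ring. So O3-C6 forms, H3-O7 forms, C6-N5 breaks and O3-H3 breaks. The drawing shows an acyl transfer from an acyl imidazolium ion to an alcohol, with a carboxylate taking the proton.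

What would you estimate from these pictures alone? The forecaster was shown the drawings, the bonds that change, the method and the questions, and no number. The forecaster reasoned that acetate would sit tightly against the charged ring in the gas phase. That attraction should lower the energy of the reactants. The ion pair would need to reorganise to bring O3 onto C6, so a barrier should remain. The forecaster argued that the cationic ring should make C6 very electrophilic. It also reasoned that the neutral leaving group should be excellent. From that balance the forecaster inferred a figure for the barrier.

And the bonds? The forecaster expected a fairly early transition state in heavy-atom terms, with so good a leaving group. C6-N5 should loosen as oxygen entered. Gas-phase acetate should be a very strong base, and the forecaster reasoned that attack would need an oxygen with alkoxide character. It concluded that H3 should sit closer to O7 than to O3.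

Now turn to the calculation. A neural network potential named OrbMol v2 yielded both energies and geometries. The potential was built to copy ωB97M-V/def2-TZVPD. A small network trained on like steps at the potential's target DFT level corrected each electronic energy. The zero is the path's first minimum, with gas-phase electronic energy; in that minimum the molecules lie together as one complex.

What is the barrier? You are looking at a 16.6 kcal/mol barrier. The blind guess of 13.0 kcal/mol for the barrier lay 3.6 kcal/mol too low. For the step as a whole, you have a reaction energy of -13.5 kcal/mol from the first minimum to the last, where the products stay together as one complex. The start is one located arrangement of the partners, in one conformer, which need not be the lowest.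

What do the bonds look like at the saddle point? The Wiberg bond orders stem from GFN2-xTB. Take O3 and its two partners. Toward C6 you read an O3-C6 distance of 1.36 Å in the path's last minimum and an O3-C6 distance of 1.85 Å in the transition state. Toward H3 you read an O3-H3 distance of 0.98 Å at the reactant end and an O3-H3 distance of 1.20 Å at the saddle point. The bond orders of the saddle point give O3-C6 with a bond order of 0.40 and O3-H3 with a bond order of 0.42.

What about the ring nitrogen? Here the computed structures show a C6-N5 length of 1.47 Å at the path's reactant end and a C6-N5 distance of 1.53 Å at the transition state. The forecast of 1.70 Å for C6-N5 proved 0.17 Å too long. The saddle point carries C6-N5 with a bond order of 0.80.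

Now the acetate oxygen. The saddle point has H3-O7 with a bond order of 0.41. For the lengths you read an H3-O7 distance of 0.98 Å at the end of the path and an H3-O7 distance of 1.23 Å at the saddle point. The forecast of 1.12 Å for H3-O7 lay 0.11 Å too short. Zero-point energy is not part of the electronic energies, and a hydrogen moves in this step. At the end of this path the imidazole has left the carbon; a shallow tetrahedral adduct on the way is not ruled out at the reference level.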